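The forecaster could see the two drawn structures, the named atoms and the bonds that change, and it knew at what level and in what medium the answer was wanted; it saw no geometry, no energy and no bond order. The reactant `C[NH:7][C:3](=O)[CH2:4][CH:8]=[C:1]=[O:2]` carries a secondary amide at one end of a short carbon chain and a ketene at the other. The product `C[NH:7][C:1](=[O:2])/[CH:8]=[CH:4]\[CH:3]=O` is again a secondary amide, now joined through a carbon-carbon double bond to an aldehyde. Read off the labels, the nitrogen changes its carbonyl partner: N7-C1 forms and N7-C3 breaks. The hydrogen moves to the neighbouring carbon: C4-H4 breaks and C3-H4 forms. C3 thereby becomes the aldehyde carbon, C1 the new amide carbon, and C8-C4 rises to a double bond while C1-C8 drops to a single bond.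

From these structures the forecaster reasoned that the ketene carbon should be strongly electrophilic. It reasoned that the amide nitrogen could reach this carbon through a small ring, so that the new bond from nitrogen should run on easily. The forecaster thought that the hydrogen migration would be the costly part. In the forecaster's view the hydrogen would have to leave a saturated carbon and arrive, hydride-like, at a carbonyl carbon that should be giving up its nitrogen in the same motion. The forecaster argued that heavy-atom cleavage joined to hydrogen transfer in a compact cyclic arrangement should be expensive, and that the forming amide would offset the accumulating charge only in part. A high barrier was therefore expected. The forecaster judged that hydrogen transfer and the cleavage at nitrogen should stand somewhere midway at the saddle point, so that a central transition state was expected. Both breaking bonds were expected to lie clearly between their values at the two ends of the path.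

The optimised saddle point is where the geometry is settled. Six of the seven named atoms form a ring there, and a bond that changes only in its computed order, C1-O2, lies outside it. For the migrating hydrogen the starting value is a C4-H4 distance of 1.11 Å at the reactant end of the path. At the saddle point the calculation finds a C4-H4 distance of 1.54 Å at the transition state, with a C3-H4 distance of 1.42 Å on the receiving side. On this breaking bond, the forecast of 1.35 Å for C4-H4 was 0.19 Å too short. The nitrogen begins with an N7-C3 distance of 1.37 Å at the reactant end of the path. The computed structure then has an N7-C3 distance of 1.59 Å at the transition state and an N7-C1 distance of 1.60 Å. The forecast of 1.95 Å for N7-C3 was 0.36 Å too long.

The motion across the top is described by a single imaginary frequency of 1052i cm-1. Within that mode, of the stretching of the four forming and breaking bonds in the imaginary mode, C3-H4 makes up 59%, and of the stretching of the four forming and breaking bonds in the imaginary mode, C4-H4 makes up 39%. For the two bonds at nitrogen, of the stretching of the four forming and breaking bonds in the imaginary mode, N7-C1 makes up 1%, and of the stretching of the four forming and breaking bonds in the imaginary mode, N7-C3 makes up 1%.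

How far each bond has come is a question for the bond orders; the bond orders are of Wiberg's kind, in the IAO basis and the charges are IAO charges. For the hydrogen pair, C4-H4 has made 64% of its change in bond order at the transition state, and C3-H4 has made 46% of its change in bond order. For the nitrogen pair, N7-C1 has made 61% of its change in bond order, and N7-C3 has made 39% of its change in bond order. Over the whole set, on average the four forming and breaking bonds stand at 52% of their change in bond order. As to where the saddle point lies on the path, the blind forecast that the transition state would be central holds: the saddle point is central. About the course of the path, the path runs in two stages through a single transition state, with no minimum between them.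

What remains is the height of the saddle point and the balance between the two ends. On the convention, barriers are counted from the minimum at the reactant end of the path; unless something else is named they are given in electronic energy, in the gas phase, at B3LYP-D3(BJ)/def2-SVP. Between reactant and product the calculation gives a reaction energy of -2.1 kcal/mol in electronic energy between the minima at the two ends of the path at B3LYP-D3(BJ)/def2-SVP in the gas phase. Single points on the same structures yield a barrier in electronic energy above the minimum at the reactant end of the path at M06-2X/def2-TZVP//B3LYP-D3(BJ)/def2-SVP in the gas phase that comes to 54.6 kcal/mol. A second functional has a barrier in electronic energy above the minimum at the reactant end of the path at ωB97M-V/def2-TZVP//B3LYP-D3(BJ)/def2-SVP in the gas phase that comes to 53.8 kcal/mol. The level of the geometry itself returns a barrier in electronic energy above the minimum at the reactant end of the path at B3LYP-D3(BJ)/def2-SVP in the gas phase that comes to 50.7 kcal/mol. Regarding this height, the blind forecast of 45.0 kcal/mol for the barrier in electronic energy above the minimum at the reactant end of the path at B3LYP-D3(BJ)/def2-SVP in the gas phase was 5.7 kcal/mol too low.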